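Exam question: which bonds have to be made and broken in `CC(C)=[C:7]1[O:8][C:6](=O)[C@H:5]1C(=O)C(F)(F)F>>CC(C)=[C:7]=[CH:5]C(=O)C(F)(F)F.O=[C:6]=[O:8]`, and what sits at the reacting atoms?

As drawn, from left to right, this step is a loss of carbon dioxide from a 4-alkylidene beta-lactone to an allene.

C5-C6 and O8-C7 have to break, C5-C7 rises to a double bond, and C6-O8 rises to a double bond. The reactant holds a ring of four atoms, in which C5 is bonded to C6 and C7, and O8 links C6 to C7. C6 carries a carbonyl oxygen outside the ring. C7 carries an exocyclic double bond to a carbon bearing two methyl groups. C5 is a stereocentre and bears one hydrogen and a carbonyl group whose carbon carries a trifluoromethyl group. C5-C6 and O8-C7 are opposite sides of the ring, and their loss cuts it into two molecules. One is the allene `CC(C)=[C:7]=[CH:5]C(=O)C(F)(F)F`, in which C7 has double bonds to C5 and to the carbon with the two methyl groups. The other is carbon dioxide, `O=[C:6]=[O:8]`, in which C6 has double bonds to O8 and to its carbonyl oxygen.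

Gas phase, electronic energies, barriers from the reactant at its lowest located minimum; the geometries come from B3LYP-D3(BJ)/def2-SVP. -0.7 kcal/mol: by so much this step's barrier moves from M06-2X/def2-TZVP, 41.9 kcal/mol, to ωB97M-V/def2-TZVP, 41.2 kcal/mol. That move has a median of -1.1 kcal/mol in its class (60 steps computed alike) and runs from -1.4 kcal/mol to -0.7 kcal/mol in eight of ten: this step lies at the upper edge of that span. For a next step computed alike expect the barrier at ωB97M-V/def2-TZVP within 0.4 kcal/mol of its barrier at M06-2X/def2-TZVP plus the class's median: of the steps counted, eight of ten or more bear that out. If nothing is added, this step's barrier at M06-2X/def2-TZVP is 0.7 kcal/mol off the one at ωB97M-V/def2-TZVP; the sum with the median, 40.8 kcal/mol, is 0.4 kcal/mol off, within the allowance. The 60 steps counted include this step.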